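The step is drawn as `CCC(=O)[C:4]#[N+:8][S-:9].FC(F)(F)[C:6]#[N:3]>>CCC(=O)[c:4]1[n:8][s:9][c:6](C(F)(F)F)[n:3]1`, and two bonds have to be made in it, C4-N3 and S9-C6. Nothing is drawn as breaking outright. C4-N8 and N3-C6, both triple bonds on the left, stand as ring bonds on the right. In `CCC(=O)[C:4]#[N+:8][S-:9]` the chain of C4, N8 and S9 carries a formal positive charge on N8 and a formal negative charge on S9. In `[N:3]#[C:6]C(F)(F)F` the carbon C6 bears the trifluoromethyl group and the triple bond to N3. Each end of that chain meets one atom of the cyano group: C4 takes N3, and S9 takes C6. Closing these two bonds gives `CCC(=O)[c:4]1[n:8][s:9][c:6](C(F)(F)F)[n:3]1`, a five-membered ring of C4, N8, S9, C6 and N3, with the carbonyl group still attached to C4 and the trifluoromethyl group to C6.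

The step drawn here, read from left to right, is a 1,3-dipolar cycloaddition of a nitrile sulfide to a cyano group.

At which level was the saddle point found? The saddle point and the minima on both sides were optimised at B3LYP-D3(BJ)/def2-SVP. Two further levels, B3LYP-D3(BJ)/def2-TZVP and PBE0-D3(BJ)/def2-TZVP, enter as single points on those structures.

What does the move from the geometry's own level to the next basis set do to the barrier? Unless the sentence names something else, read every energy as electronic energy at B3LYP-D3(BJ)/def2-SVP in the gas phase and every barrier as measured from the separated molecules. From B3LYP-D3(BJ)/def2-SVP to B3LYP-D3(BJ)/def2-TZVP//B3LYP-D3(BJ)/def2-SVP the barrier, counted from the separated molecules, rises by 2.3 kcal/mol; both barriers are in electronic energy in the gas phase.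

Where, level by level, does the saddle point stand against the starting molecules? One set of structures, the saddle point and the minima on both sides as optimised at B3LYP-D3(BJ)/def2-SVP, gives a barrier in electronic energy above the separated molecules in the gas phase of 0.4 kcal/mol at B3LYP-D3(BJ)/def2-SVP, 2.7 kcal/mol at B3LYP-D3(BJ)/def2-TZVP and 1.5 kcal/mol at PBE0-D3(BJ)/def2-TZVP.

The separated molecules are one zero for a barrier. The complex of the two partners is another, and it lies on the way to the saddle point. How high is the saddle point over that complex? The calculation finds a barrier of 7.3 kcal/mol in electronic energy above the complex of the two partners at B3LYP-D3(BJ)/def2-SVP in the gas phase. Counted from the complex of the two partners the barrier in electronic energy at B3LYP-D3(BJ)/def2-SVP in the gas phase is 6.9 kcal/mol higher than counted from the separated molecules. One caution: in a basis of this size each partner borrows the other's basis functions once the two are close, which lowers the complex and the transition state by a few kcal/mol against the separated molecules (basis-set superposition).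

What does the last of the three levels say of the climb from the complex? Here the step has a barrier of 6.2 kcal/mol in electronic energy above the complex of the two partners at PBE0-D3(BJ)/def2-TZVP//B3LYP-D3(BJ)/def2-SVP in the gas phase.

What remains open is the balance of the whole step, from the two starting molecules to the finished ring. The three levels are taken in the same order again. For the step as a whole the calculation has a reaction energy that comes to -58.0 kcal/mol in electronic energy between the separate, relaxed molecules of the two sides at B3LYP-D3(BJ)/def2-SVP in the gas phase. Next in the order stands a reaction energy that comes to -55.5 kcal/mol in electronic energy between the separate, relaxed molecules of the two sides at B3LYP-D3(BJ)/def2-TZVP//B3LYP-D3(BJ)/def2-SVP in the gas phase. The order closes with a reaction energy that comes to -68.1 kcal/mol in electronic energy between the separate, relaxed molecules of the two sides at PBE0-D3(BJ)/def2-TZVP//B3LYP-D3(BJ)/def2-SVP in the gas phase.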